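In `COC(=O)C[C:2]#[N+:3][S-:4]` the reacting chain is C2, N3 and S4. C2 is triply bonded to N3, which carries the positive formal charge, and S4 at the end of the chain carries the negative one. Next to C2 stands a methylene group, and that methylene group bears the methyl ester. In `c1coc([CH:5]=[CH2:1])n1` the reacting atoms are the two carbons of the double bond. C5 bears one hydrogen and the oxazole ring, attached through the ring carbon between oxygen and nitrogen, while C1 is the unsubstituted methylene end. The ester group and the oxazole ring reappear unchanged on the right of the equation. The whole step is written `COC(=O)C[C:2]#[N+:3][S-:4].c1coc([CH:5]=[CH2:1])n1>>COC(=O)C[C:2]1=[N:3][S:4][CH2:1][C@H:5]1c1ncco1`.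

As drawn, from left to right, this step is a 1,3-dipolar cycloaddition of a nitrile sulfide to an alkene.

Two bonds form, C2-C5 and S4-C1. C5-C1 drops to a single bond, and C2-N3, triple on the left, is drawn double on the right. The formal charges on N3 and S4 are gone on the right. The product `COC(=O)CC1=NSC[C@H]1c1ncco1` contains a five-membered ring with three carbons, one nitrogen and one sulfur, and the oxazole ring and the side chain with the ester group stand on adjacent ring carbons.

The structures leave several things open. One new bond joins carbon to carbon, the other joins sulfur to carbon. Where on the path does the transition state lie, and how high is it? How far have the bond changes come at that point? Do the two new bonds change together or one after the other?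

The level is B3LYP-D3(BJ)/def2-SVP in the gas phase and the energies are given in electronic energy, unless something else is named; a barrier is counted from the complex of the two partners. Bond orders are Wiberg bond orders in the IAO basis.

The atoms to look at along the path are the two pairs that end up bonded: at 1% of the stretch of the path in which the bonds change the electronic energy at B3LYP-D3(BJ)/def2-SVP in the gas phase is 3.2 kcal/mol above the complex of the two partners, with C2-C5 at 2.84 Å (bond order 0.03), S4-C1 at 2.96 Å (0.08).

The next place to look at is the top of the climb. The transition state lies at 45% of the stretch of the path in which the bonds change. What do the two contacts look like at this saddle point? At 45% of the stretch of the path in which the bonds change the electronic energy at B3LYP-D3(BJ)/def2-SVP in the gas phase is 10.5 kcal/mol above the complex of the two partners, with C2-C5 at 2.27 Å (bond order 0.27), S4-C1 at 2.57 Å (0.35).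

The climb to this saddle point comes out as a 10.5 kcal/mol barrier in electronic energy above the complex of the two partners at B3LYP-D3(BJ)/def2-SVP in the gas phase. Right beside it stands a 12.2 kcal/mol barrier in electronic energy above the complex of the two partners at ωB97M-V/def2-TZVP//B3LYP-D3(BJ)/def2-SVP in the gas phase.

How far have the bonds come there? Judged by how far the bond changes have come, the transition state is early.

And how do the two new bonds share the change? Along the path the bonds change in one stage. C2-C5 reaches half of its change at 59% of the stretch of the path in which the bonds change, and S4-C1 reaches half of its change at 56% of that stretch.

The same two pairs of atoms are the ones to look at next: at 99% of the stretch of the path in which the bonds change the electronic energy at B3LYP-D3(BJ)/def2-SVP in the gas phase is 22.8 kcal/mol below the complex of the two partners, with C2-C5 at 1.60 Å (bond order 0.91), S4-C1 at 2.06 Å (0.90).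

The point at 99% of that stretch is not the path's end: its energy stands 9.0 kcal/mol above the minimum at the product end of the path. The step has a reaction energy in electronic energy between the minima at the two ends of the path at B3LYP-D3(BJ)/def2-SVP in the gas phase that comes to -31.8 kcal/mol. For steps of this kind the more reliable ωB97M-V/def2-TZVP puts the reaction energy about 10 kcal/mol lower than B3LYP-D3(BJ)/def2-SVP does, which would make it about -42 kcal/mol for this step.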